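`C=C/[CH:3]=[N+:4](/C)[O-:2].FC(F)(F)[N:1]=[CH2:6]`

Looking at the partners, a vinyl group and one hydrogen sit on C3 of `C=C/[CH:3]=[N+:4](/C)[O-:2]`, next to N4, which carries a methyl group and O2; in `FC(F)(F)[N:1]=[CH2:6]` a trifluoromethyl group sits on N1 and two hydrogens sit on C6. The reaction as drawn is `C=C/[CH:3]=[N+:4](/C)[O-:2].FC(F)(F)[N:1]=[CH2:6]>>C=C[C@H:3]1[N:4](C)[O:2][N:1](C(F)(F)F)[CH2:6]1`. The step drawn here, read from left to right, is a 1,3-dipolar cycloaddition of a nitrone to an imine. This way round is one of two ways in which these two partners could add; calculation alone does not settle which way such partners take in an experiment.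

The nitrone has a positive charge drawn on N4 and a negative charge drawn on O2. The imine has a double bond between N1 and its methylene end, C6. On the right stands one molecule, `C=C[C@H:3]1[N:4](C)[O:2][N:1](C(F)(F)F)[CH2:6]1`, a five-membered ring of two carbons, two nitrogens and one oxygen, drawn with no formal charges. Two bonds form: C3-C6 joins the nitrone's carbon to the imine's carbon, and O2-N1 joins the nitrone's oxygen to the imine's nitrogen. C3-N4 drops to a single bond, and C6-N1 drops to a single bond. O2 has two single bonds in the product, to N4 and N1, and N1 has three, to O2, C6 and the carbon of the trifluoromethyl group. C3 carries four different groups in the product and is drawn as a stereocentre.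

All energies are electronic energies in the gas phase; reaction energies are differences between the separate, relaxed molecules of the two sides; both levels are run on one set of geometries, from B3LYP-D3(BJ)/def2-SVP. This step's reaction energy is 8.9 kcal/mol at B3LYP-D3(BJ)/def2-SVP and 4.3 kcal/mol at ωB97M-V/def2-TZVP; that is a shift of -4.6 kcal/mol. Within the class, over 73 counted steps, the shift has its median at -2.9 kcal/mol; -5.4 kcal/mol to -1.5 kcal/mol holds eight of ten; this step is not among those counted; it lies inside that span. For a further step in this class, the estimate of the reaction energy at ωB97M-V/def2-TZVP is the value at B3LYP-D3(BJ)/def2-SVP less 2.9 kcal/mol; the margin is 2.5 kcal/mol, that span's farthest reach from its median; the margin tells how well the one level can stand in for the other in this class, not how accurate either is. On this step: 8.9 kcal/mol less 2.9 kcal/mol gives 6.0 kcal/mol; the calculation at ωB97M-V/def2-TZVP has 4.3 kcal/mol; 1.7 kcal/mol apart, inside the margin.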